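`C[Si](C)(C)O[C:6](C)(C)[C:1](=O)[N:4]=[N+:9]=[N-:7]>>C[Si](C)(C)O[C:6](C)(C)[N:4]=[C:1]=O.[N:9]#[N:7]` and `CC[C:6](C)(C)[C:1](=O)[N:4]=[N+:9]=[N-:7]>>CC[C:6](C)(C)[N:4]=[C:1]=O.[N:9]#[N:7]`. The pair shown is made of two reactions of a single class: from left to right as drawn, a Curtius rearrangement each time.

One group is swapped between the pair: the trimethylsiloxy member has a trimethylsiloxy group on C6, the ethyl member an ethyl group there. Left-hand side of each reaction: a single molecule, an acyl azide, where C6 is bonded to the carbonyl carbon C1, C1 is bonded to N4, and N4 starts the azide chain of N4, N9 and N7. Right-hand side: two molecules, an isocyanate made up of C6, N4, C1 and the carbonyl oxygen, and dinitrogen made up of N9 and N7.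

The bond changes are the same for both members. C6-N4 is the new bond, found on the right-hand side alone. C6-C1 breaks, and N4-N9 breaks. C1-N4 rises to a double bond, and N9-N7 rises to a triple bond.

Position of the swapped group: on each side it sits directly on C6, an atom whose bonds change. The trimethylsiloxy member attaches through its oxygen, the ethyl member through its methylene carbon. The bonded partner of C6 on the reacting side is C1 on the left-hand side and N4 on the right-hand side.

Two reaction energies within 1.0 kcal/mol of each other are too close to call; otherwise the more negative one is named as the lower; a reaction energy is, for both members, the difference between the separate, relaxed molecules of the two sides, left-hand side subtracted from right-hand side; the level B3LYP-D3(BJ)/def2-SVP and the gas phase are common to the four reaction energies; the same structures, optimised at B3LYP-D3(BJ)/def2-SVP, are used for both kinds of energy, and the harmonic frequencies come from that level; a molecule's zero-point-corrected energy takes in, beside the electronic energy, the energy that its harmonic vibrations keep at absolute zero. For the reaction energy in electronic energy the calculation returns -48.6 kcal/mol for the trimethylsiloxy member and -45.9 kcal/mol for the ethyl member, so that the trimethylsiloxy member lies 2.7 kcal/mol lower. The trimethylsiloxy member's reaction energy in the zero-point-corrected energy amounts to -51.2 kcal/mol, the ethyl member's to -48.5 kcal/mol; the trimethylsiloxy member's reaction energy is the lower of the two, by 2.7 kcal/mol. Subtracting the trimethylsiloxy member's reaction energy from the ethyl member's gives the energy of a formal exchange: the ethyl member's reaction forwards, the trimethylsiloxy member's backwards. Between electronic energy and the zero-point-corrected energy the shifts in reaction energy are -2.6 kcal/mol for the trimethylsiloxy member, -2.6 kcal/mol for the ethyl member; the difference is +2.7 kcal/mol both times: unchanged to the tenth. For this class the count runs over 297 pairs, which draw on 203 reactions: this change of the kind of energy shifts a reaction energy by 2.6 kcal/mol and the difference within a pair by 0.1 kcal/mol, median sizes; in eight pairs out of ten the difference changes by at most 0.2 kcal/mol; of 148 pairs with a lower member in electronic energy, that member is still the lower in the zero-point-corrected energy in 138, the other one in none, and the call is too close in 10; this pair is part of that count. For one more pair from the class, the difference in electronic energy is kept as the estimate in the zero-point-corrected energy, with 0.2 kcal/mol either way covering eight cases out of ten; in 138 of the 148 ranked pairs the lower member stays the same; one reaction energy alone shifts by 2.6 kcal/mol in the median, at least double the 0.1 kcal/mol of a difference; what is measured is the change of the kind of energy, not the error of the harmonic treatment. In this pair the difference is the same to the tenth at both settings, within the rule's 0.2 kcal/mol; the trimethylsiloxy member stays the lower member, in electronic energy and in the zero-point-corrected energy.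

How often such an estimate holds was counted on some computed cases of the class; for further cases it may hold less often.

On the same geometries the more reliable ωB97M-V/def2-TZVP gives electronic reaction energies of -58.6 kcal/mol for the trimethylsiloxy member and -55.2 kcal/mol for the ethyl member.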